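`[CH:5]#[N+:8][CH2-:7].CCC[C:4]#[N:2]`

C5-C4 and C7-N2 are the two bonds to make in `[CH:5]#[N+:8][CH2-:7].CCC[C:4]#[N:2]>>CCC[C:4]1=[N:2][CH2:7][N:8]=[CH:5]1`. As drawn, from left to right, this step is a 1,3-dipolar cycloaddition of a nitrile ylide to a cyano group. No bond breaks as drawn. The ylide is a chain of three heavy atoms: C5 carries one hydrogen and a triple bond to N8, N8 carries the formal plus charge, and C7 is a methylene end with the formal minus charge. Its partner is a propyl chain ending in a cyano group, with C4 bearing the chain and N2 bearing nothing beyond its triple bond to C4. Note the connections: C5 bonds to the cyano carbon C4, and C7 bonds to the cyano nitrogen N2. C4-N2 drops to a double bond, and so does C5-N8. New in the product is a five-membered ring with two carbon-nitrogen double bonds, the propyl chain on C4, one hydrogen on C5, and C7 as an uncharged methylene between N2 and N8, which has lost its formal charge. Harmonic frequencies, geometries and energies all come from B3LYP-D3(BJ)/def2-SVP; ideal gases, 1 atm each, 298.15 K; both barriers are heights above the separated molecules; throughout this class two molecules meet at the saddle point. To reach a free energy of activation the electronic barrier is corrected for zero-point energy, for thermal enthalpy and, through minus the temperature times its change, for entropy. In free energy the barrier of this step reads 19.9 kcal/mol, in electronic energy 6.8 kcal/mol: they differ by the correction, +13.1 kcal/mol. Taken alone the entropy term amounts to +12.2 kcal/mol; joining two freely moving molecules into one unit at the saddle point trades translation and rotation for vibration. Counted over 34 of the class's steps, the correction has a median of +13.3 kcal/mol; the middle four fifths reach from +12.7 kcal/mol to +14.2 kcal/mol; the step told here lies inside that range. An estimate for a further step of the class: its electronic barrier and 13.3 kcal/mol on top, give or take 0.9 kcal/mol; at least four counted steps in five bear that out. On this step the rule predicts 20.1 kcal/mol, the calculation finds 19.9 kcal/mol, 0.2 kcal/mol away, inside the margin.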